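For the step `C[CH:6]=[CH2:4].[H]/N=[CH:7]\[CH:5](C)C>>C[C:5](C)=[C:7]=N.C[CH2:6][CH3:4]`, how high is the barrier and what does the transition state look like?

The forecaster could see the structures, the bonds that change, the level and the medium; it could see no number of the calculation. Partner A is `[H]/N=[CH:7]\[CH:5](C)C`, which bears H5, C5, C7 and H7, and partner B is `[CH2:4]=[CH:6]C`, which bears C4 and C6. Partner A carries two methyl groups and H5 on C5, and C7 carries H7 and a double bond to nitrogen. Partner B has a methyl group on C6, and C4 is its terminal carbon. H5 moves from C5 to C6 and H7 moves from C7 to C4, so C6-H5 and C4-H7 form while H5-C5 and H7-C7 break. C5-C7 rises to a double bond and C6-C4 drops to a single bond, and the reacting atoms form a ring of six atoms at the transition state.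

The forecaster reasoned that a carbon-hydrogen bond would have to be cleaved with no heteroatom lone pair to stabilise the departing hydrogen. It judged that the cumulated carbon-carbon-nitrogen unit would cost energy as well. The forecaster thought the methyl groups on C5 would help only a little. These costs were expected to set the barrier. The forecaster assumed no strong energy bias between the two ends of the path, and it pictured a central transition state. The forecaster expected C6-H5 to be still stretched at that point. It reasoned that H7-C7 would stretch less than H5-C5, because the imine carbon would hold its hydrogen more tightly.

For the energies, the level is ωB97M-V/def2-TZVP//B3LYP-D3(BJ)/def2-SVP in the gas phase and the energies are given in electronic energy, unless something else is named; a barrier is counted from the complex of the two partners. The path runs in one stage. The first question is the height of the barrier. Keeping the structures of the saddle point and of the minima on both sides as B3LYP-D3(BJ)/def2-SVP gave them, the barrier in electronic energy above the complex of the two partners in the gas phase is 56.2 kcal/mol at B3LYP-D3(BJ)/def2-SVP, 64.8 kcal/mol at M06-2X/def2-TZVP and 65.1 kcal/mol at ωB97M-V/def2-TZVP. The blind forecast of 50.0 kcal/mol for the barrier in electronic energy above the complex of the two partners at ωB97M-V/def2-TZVP//B3LYP-D3(BJ)/def2-SVP in the gas phase came out 15.1 kcal/mol too low.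

The overall balance of the step is a 2.1 kcal/mol reaction energy in electronic energy between the minima at the two ends of the path at ωB97M-V/def2-TZVP//B3LYP-D3(BJ)/def2-SVP in the gas phase. The price of deforming the partners is the next item: the electronic distortion energy of partner B at B3LYP-D3(BJ)/def2-SVP in the gas phase, 18.1 kcal/mol, is smaller than that of partner A, 59.1 kcal/mol. Against this stands an electronic interaction energy of -25.2 kcal/mol between the two distorted partners at the transition state at B3LYP-D3(BJ)/def2-SVP in the gas phase. At the frontier orbitals, the gap from the HOMO of partner B to the LUMO of partner A at B3LYP-D3(BJ)/def2-SVP, 7.0 eV, is smaller than the gap from the HOMO of partner A to the LUMO of partner B at B3LYP-D3(BJ)/def2-SVP, 7.4 eV. By bond order is meant the Wiberg bond order in the IAO basis, by charge the IAO charge, at B3LYP-D3(BJ)/def2-SVP. Partner A has given up 0.11 e of charge at the transition state, and partner B has taken up 0.11 e of charge at the transition state.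

Now the lengths of the changing bonds. The optimised structure has C6-H5 at 1.33 Å at the transition state, against C6-H5 at 1.10 Å at the product end of the path. The blind forecast of 1.48 Å for C6-H5 at the transition state came out 0.15 Å too long. The second bond that forms shows C4-H7 at 1.36 Å, against C4-H7 at 1.10 Å at the product end of the path. The bonds that break start from H5-C5 at 1.11 Å at the reactant end of the path and H7-C7 at 1.11 Å. At the saddle point the structure has H5-C5 at 1.43 Å at the transition state and H7-C7 at 1.37 Å. The forecast of 1.38 Å for H7-C7 came out 0.01 Å too long, which counts as a hit.

How far have the bonds come at this point? The bond order of C6-H5 at the transition state, 0.51, and that of C4-H7, 0.49, are about the same, and the bond order of H5-C5 at the transition state, 0.42, and that of H7-C7, 0.45, are about the same. The bonds C5-C7 and C6-C4 stand at a bond order of 1.27 for C5-C7 at the transition state and a bond order of 1.30 for C6-C4. Along the path C6-H5 and C4-H7 change together, and along the path H5-C5 and H7-C7 change together. The four forming and breaking bonds have made 53% of their change in bond order on average at the transition state. The blind forecast that the transition state would be central holds: this is a central transition state.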